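`O=[N+]([O-])/[CH:9]=[CH:4]/[CH:5]=[CH2:3].C1CC1[CH:7]=[O:8]>>O=[N+]([O-])[C@@H:9]1[CH:4]=[CH:5][CH2:3][C@@H:7](C2CC2)[O:8]1`

`[CH2:3]=[CH:5][CH:4]=[CH2:9].C1CC1[CH:7]=[O:8]>>C1CC1[C@H:7]1[CH2:3][CH:5]=[CH:4][CH2:9][O:8]1`

As drawn, from left to right, either reaction is a hetero-Diels-Alder reaction of a diene with a heterodienophile.

One group separates the two reactions: C9 of the diene carries a nitro group in the nitro member and a hydrogen atom in the hydrogen member. C9 is one end of the diene and receives a new bond, so the changed group sits directly on a reacting atom. The diene runs C9, C4, C5, C3 in both members; it is buta-1,3-diene in the hydrogen member and its nitro derivative in the nitro member. The partner is the same in both: cyclopropanecarbaldehyde, whose carbonyl group C7-O8 is the heterodienophile and bears the cyclopropyl ring on C7. Two bonds form, C3-C7 and C9-O8, and no bond breaks. C7-O8, C3-C5 and C4-C9 each drop to a single bond, and C5-C4 rises to a double bond. Each product holds a six-membered ring of O8, C7, C3, C5, C4 and C9, with the cyclopropyl ring on C7. In the product of the nitro member, C9 is a stereocentre bearing the nitro group and bonded to O8; in the product of the hydrogen member, C9 is a methylene carbon bonded to O8.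

The barriers are given in electronic energy, all of them at B3LYP-D3(BJ)/def2-SVP; at 1.0 kcal/mol or less a gap counts as too close to call; for either member a barrier is the height above the separated molecules; each structure is the one optimised in the gas phase, with the solvent model added by a single-point calculation. Each member's transition state is the exo one; the endo paths are not compared here. The nitro member's barrier stands at 27.8 kcal/mol and the hydrogen member's at 25.4 kcal/mol in the gas phase, a gap of 2.4 kcal/mol with the hydrogen member as the lower. In a conductor-like polarizable continuum model of toluene, the nitro member has a barrier of 28.7 kcal/mol and the hydrogen member one of 25.8 kcal/mol; the gap is 2.9 kcal/mol, and the lower barrier is the hydrogen member's. The barriers move by +0.9 kcal/mol for the nitro member and by +0.4 kcal/mol for the hydrogen member between the gas phase and the conductor-like model of toluene; the gap, the hydrogen member's barrier less the nitro member's, goes from -2.4 kcal/mol to -2.9 kcal/mol: a move of 0.5 kcal/mol. Over 507 counted pairs, made of 515 reactions of this class, the same change of medium moves a barrier by 0.5 kcal/mol in the median and a pair's gap by 0.3 kcal/mol, sizes without sign; eight of ten gaps move by 0.7 kcal/mol or less; counted over the 355 pairs whose gap is called in the gas phase: the same order in the conductor-like model of toluene in 337, the other order in none, too close to call in 18; this pair is one of those counted. When a further pair of the class is taken up, the gap in the gas phase carries over to the conductor-like model of toluene as it is, within 0.7 kcal/mol in eight cases of ten; the barriers themselves move somewhat further: 0.5 kcal/mol in the median against 0.3 kcal/mol, less than twice as far; how true the continuum model is lies outside these numbers. Here the gap moves by 0.5 kcal/mol, which is within the allowance of 0.7 kcal/mol; the order of the two holds, with the hydrogen member the lower in the gas phase as in the conductor-like model of toluene.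

How often such an estimate holds was counted on some computed cases of the class; for further cases it may hold less often.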